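Let us stand on the board at the reactant end of the path, with the two molecules as they are drawn and every bond still where the drawing puts it: `CC(C)/[CH:2]=[S+:4]/[O-:1].C/[CH:5]=[CH:6]/OC(F)(F)F>>CC(C)[C@@H:2]1[S:4][O:1][C@@H:5](C)[C@@H:6]1OC(F)(F)F`. As drawn, from left to right, this step is a 1,3-dipolar cycloaddition of a sulfine (a thiocarbonyl oxide) to an alkene.

We take the left-hand molecule and read it atom by atom. C2 carries one hydrogen and an isopropyl group, and it is joined to S4 by a double bond. S4 bears the positive formal charge. O1 is attached to S4 by a single bond and bears the negative formal charge. So the chain of three atoms runs C2, S4, O1, with carbon at one end and oxygen at the other.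

Now the right-hand molecule. C5 and C6 share a double bond. C5 carries a methyl group and one hydrogen; C6 carries one hydrogen and an oxygen that leads on to the trifluoromethyl group.

Right of the arrow we find a five-membered ring of three carbons, one sulfur and one oxygen. Reading round it, we meet C2, S4, O1, C5, C6 and then C2 again. Two bonds form, C2-C6 and O1-C5. C2-S4 drops to a single bond, and C6-C5 drops to a single bond. The formal charges on S4 and O1 are gone in the drawn ring. At the transition state the reacting atoms form a ring of five atoms, and the arrangement is exo, with methyl as the reference group.

We now walk along the path from this end. The level is B3LYP-D3(BJ)/def2-SVP in the gas phase and the energies are given in electronic energy, unless something else is named; a barrier is counted from the complex of the two partners. The bond orders are of Wiberg's kind, in the IAO basis. Along the path the bonds change in one stage.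

We keep our eyes on the two atom pairs, C2 with C6 and O1 with C5. 27% into the stretch of the path in which the bonds change, the electronic energy at B3LYP-D3(BJ)/def2-SVP in the gas phase stands at 13.1 kcal/mol above the complex of the two partners; C2-C6 is 2.40 Å long (bond order 0.17), O1-C5 is 2.34 Å long (0.14).

Where does the transition state lie on this stretch? The transition state comes at 46% of the stretch of the path in which the bonds change. Judged by how far the bond changes have come, the transition state is early.

How high is the climb to that saddle point? The calculation finds a barrier in electronic energy above the complex of the two partners at B3LYP-D3(BJ)/def2-SVP in the gas phase that comes to 16.7 kcal/mol. Right beside it stands a barrier in electronic energy above the complex of the two partners at ωB97M-V/def2-TZVP//B3LYP-D3(BJ)/def2-SVP in the gas phase that comes to 24.4 kcal/mol.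

Beyond the saddle point we return to C2-C6 and O1-C5, the two new bonds of the ring. 97% into the stretch of the path in which the bonds change, the electronic energy at B3LYP-D3(BJ)/def2-SVP in the gas phase stands at 22.1 kcal/mol below the complex of the two partners; C2-C6 is 1.64 Å long (bond order 0.94), O1-C5 is 1.61 Å long (0.87). The point at 97% of that stretch is not the path's end: its energy stands 15.2 kcal/mol above the minimum at the product end of the path. The calculation gives a reaction energy in electronic energy between the minima at the two ends of the path at B3LYP-D3(BJ)/def2-SVP in the gas phase that comes to -37.3 kcal/mol. Oxidised sulfur needs a larger basis than def2-SVP. On the same geometries the more reliable ωB97M-V/def2-TZVP gives this step a reaction energy of -32.0 kcal/mol.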